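What sits on the reacting atoms? In `CS[CH:9]=[C:1]=O` the carbon C9 carries a methylthio group and a hydrogen, and C1 is the middle carbon of the cumulated system, doubly bonded to oxygen. In `CCO[CH:8]=[CH2:3]` the carbon C8 bears the ethoxy group, and C3 is a plain methylene end. The product `CCO[C@@H:8]1[C:1](=O)[C@@H:9](SC)[CH2:3]1` is a four-membered ring with a ketone in it. To reach it, C9-C3 forms and C1-C8 forms.

How hard should this be? The forecaster reasoned that the ethoxy group would push electrons into the alkene and ease the attack on C1. It thought that the methylthio group would raise the climb a little by donation, but that it would also steady negative charge at C9. On balance an easy thermal ring closure was expected.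

What about the energy released? The forecaster argued that two pi bonds would be traded for two sigma bonds. It judged that the price of the small ring should be outweighed by the loss of an unstable cumulene.

Now a convention is needed: energies are given in electronic energy at ωB97M-V/def2-TZVP//B3LYP-D3(BJ)/def2-SVP in the gas phase, unless something else is named, and a barrier is counted from the separated molecules. For the saddle point the calculation gives a barrier of 25.3 kcal/mol in electronic energy above the separated molecules at ωB97M-V/def2-TZVP//B3LYP-D3(BJ)/def2-SVP in the gas phase. The blind forecast of 14.0 kcal/mol for the barrier in electronic energy above the separated molecules at ωB97M-V/def2-TZVP//B3LYP-D3(BJ)/def2-SVP in the gas phase was 11.3 kcal/mol too low.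

On the energy of the reaction, the blind forecast of -36.0 kcal/mol for the reaction energy in electronic energy between the separate, relaxed molecules of the two sides at ωB97M-V/def2-TZVP//B3LYP-D3(BJ)/def2-SVP in the gas phase was 13.2 kcal/mol too low.

What does the same saddle point cost in other kinds of energy? With the vibrations in their ground state, going from electronic energy to electronic energy with zero-point energy at B3LYP-D3(BJ)/def2-SVP in the gas phase raises the barrier, counted from the separated molecules, by 1.4 kcal/mol. One step on, going from electronic energy to enthalpy at B3LYP-D3(BJ)/def2-SVP in the gas phase moves the barrier, counted from the separated molecules, by 0.6 kcal/mol, which counts as about the same. The harmonic free energy comes next: going from electronic energy to free energy (harmonic, 1 atm) at B3LYP-D3(BJ)/def2-SVP in the gas phase raises the barrier, counted from the separated molecules, by 14.7 kcal/mol. With the low modes treated after Grimme, the computed value is a barrier of 40.5 kcal/mol in free energy (low modes after Grimme, 1 atm) above the separated molecules at ωB97M-V/def2-TZVP//B3LYP-D3(BJ)/def2-SVP in the gas phase.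

Which standard state is meant? For dissolved species a free energy is referred to unit molar concentration of each species, whereas a gas is referred to unit pressure. On the molar state the climb comes out as a barrier of 38.1 kcal/mol in free energy (harmonic, 1 M) above the separated molecules at ωB97M-V/def2-TZVP//B3LYP-D3(BJ)/def2-SVP in the gas phase.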